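`CC(=O)c1ccc([C:6]2=[CH:7][CH2:9]N(C)[CH2:4]2)cc1`

Three bonds are made or broken outright: H9-H4 forms, H9-C9 breaks and C4-H4 breaks. H9 is one of the two hydrogens on C9, and H4 is one of the two on C4. These two carbons are the ring atoms bonded to the nitrogen, which also carries a methyl group. So the new molecule of dihydrogen takes one hydrogen from each side of that nitrogen.

What happens to the rest of the ring? In `CC(=O)c1ccc([C:6]2=[CH:7][CH2:9]N(C)[CH2:4]2)cc1` the five-membered ring has one double bond, between C6 and C7, and C6 also bears a phenyl ring with an acetyl group. On the way to `CC(=O)c1ccc(-[c:6]2[cH:7][cH:9]n(C)[cH:4]2)cc1`, drawn with alternating bonds, C9-C7 rises to a double bond, C6-C4 rises to a double bond, and C7-C6 drops to a single bond. The methyl group and the acetyl-bearing phenyl ring stay where they are.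

The step drawn here, read from left to right, is a loss of dihydrogen from a five-membered ring (a 1,4-elimination across the ring).

The saddle point of this step and the minima on both sides were optimised at B3LYP-D3(BJ)/def2-SVP in gas phase. Every other level here is a single point on those geometries. What remains open is how high the saddle point stands at each level, and how far the number differs from one level to another. What follows is electronic energy at B3LYP-D3(BJ)/def2-SVP in the gas phase wherever nothing else is named, with each barrier counted from the reactant at its lowest located minimum.

What does each change of level do to the barrier? The first level to take keeps the basis set of the geometry's own level. In electronic energy in the gas phase, the change from B3LYP-D3(BJ)/def2-SVP to B3LYP/def2-SVP//B3LYP-D3(BJ)/def2-SVP raises the barrier, counted from the reactant at its lowest located minimum, by 1.5 kcal/mol. The second has another functional and another basis set. In electronic energy in the gas phase, the change from B3LYP-D3(BJ)/def2-SVP to M06-2X/6-31G(d)//B3LYP-D3(BJ)/def2-SVP raises the barrier, counted from the reactant at its lowest located minimum, by 4.4 kcal/mol. The third likewise brings a functional and a basis set of its own. In electronic energy in the gas phase, the change from B3LYP-D3(BJ)/def2-SVP to ωB97M-V/def2-TZVP//B3LYP-D3(BJ)/def2-SVP raises the barrier, counted from the reactant at its lowest located minimum, by 2.2 kcal/mol.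

With the shifts settled, how high does the saddle point stand at each level by itself? With the saddle point and the minima on both sides kept as optimised at B3LYP-D3(BJ)/def2-SVP, the barrier in electronic energy above the reactant at its lowest located minimum in the gas phase comes to 45.6 kcal/mol at B3LYP-D3(BJ)/def2-SVP, 47.1 kcal/mol at B3LYP/def2-SVP, 50.0 kcal/mol at M06-2X/6-31G(d) and 47.8 kcal/mol at ωB97M-V/def2-TZVP.

One question is left, and it concerns the two ends of the step: what energy separates `CC(=O)c1ccc(C2=CCN(C)C2)cc1` from `CC(=O)c1ccc(-c2ccn(C)c2)cc1` and dihydrogen? The calculation has a 4.1 kcal/mol reaction energy in electronic energy between the separate, relaxed molecules of the two sides at B3LYP-D3(BJ)/def2-SVP in the gas phase. The single point that keeps the basis set gives a 2.1 kcal/mol reaction energy in electronic energy between the separate, relaxed molecules of the two sides at B3LYP/def2-SVP//B3LYP-D3(BJ)/def2-SVP in the gas phase. With the second single point comes a 7.2 kcal/mol reaction energy in electronic energy between the separate, relaxed molecules of the two sides at M06-2X/6-31G(d)//B3LYP-D3(BJ)/def2-SVP in the gas phase. The third brings a 5.9 kcal/mol reaction energy in electronic energy between the separate, relaxed molecules of the two sides at ωB97M-V/def2-TZVP//B3LYP-D3(BJ)/def2-SVP in the gas phase.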